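`[N-:5]=[N+:4]=[O:1].COC(=O)CC[C:9]#[CH:2]`

Five reacting atoms make up the ring in which the bonds change at the saddle point, O1, N4, N5, C2 and C9, and the reaction as drawn carries those labels: `[N-:5]=[N+:4]=[O:1].COC(=O)CC[C:9]#[CH:2]>>COC(=O)CC[c:9]1[o:1][n:4][n:5][cH:2]1`. The step drawn here, read from left to right, is a 1,3-dipolar cycloaddition of nitrous oxide to an alkyne. One molecule is nitrous oxide, an open chain of three atoms, N5, N4 and O1, drawn with double bonds along the chain, a negative charge on N5 and a positive charge on N4. These three atoms carry no further groups. The other molecule is a terminal alkyne: C2 carries a hydrogen, and C9 carries a side chain of two methylene groups that ends in a methyl ester. Two bonds form, each joining an end of the nitrous oxide to an end of the alkyne: the oxygen O1 bonds to C9, the carbon with the side chain, to give O1-C9, and the nitrogen N5 bonds to C2, the carbon with the hydrogen, to give N5-C2. O1-N4 drops to a single bond. C9-C2, the triple bond of the alkyne, becomes a bond of the product's ring. What is new in the product is that ring, closed through oxygen and nitrogen: O1 now bears C9 and N4, and C2 now bears N5 beside its hydrogen.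

Harmonic frequencies, geometries and energies all come from B3LYP-D3(BJ)/def2-SVP; ideal gases, 1 atm each, 298.15 K; both barriers are heights above the separated molecules; throughout this class two molecules meet at the saddle point. From electronic to Gibbs free energy a barrier adds three changes: zero-point energy, thermal enthalpy, and entropy times minus the temperature. In free energy the barrier of this step reads 33.9 kcal/mol, in electronic energy 22.9 kcal/mol: they differ by the correction, +11.0 kcal/mol. By itself the entropy term is +10.9 kcal/mol: two molecules that moved freely are one unit at the saddle point, and that motion is now vibration. 119 steps of the class are counted: their median correction is +11.0 kcal/mol, and four of five run from +10.5 kcal/mol to +12.3 kcal/mol; this step's correction lies inside that range. Add 11.0 kcal/mol to a further step's electronic barrier to estimate its barrier in free energy; of the class's counted steps at least four in five lay within the margin, 1.3 kcal/mol. Applied here the rule yields 33.9 kcal/mol, the calculation 33.9 kcal/mol; that leaves 0.0 kcal/mol, which is inside the margin.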